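Start with the drawing: `CC(=O)/[CH:2]=[CH:3]/[CH2:4][SiH3:9]>>CC(=O)[C@H:2]([CH:3]=[CH2:4])[SiH3:9]`. On the left an acetyl group sits on C2, C2 is double-bonded to C3, and C4 is a methylene carbon that carries the silyl group through Si9. On the right C2 carries the acetyl group and the silyl group side by side, and C3 and C4 make up a vinyl group. The bond Si9-C2 forms and Si9-C4 breaks, while C3-C2 drops to a single bond and C4-C3 rises to a double bond. The step drawn here, read from left to right, is a 1,3-silyl shift of an allylsilane.

What has to be known next? How high is the saddle point between these two structures, which kind of energy does that height belong to, from which zero is it counted, and where does the step end? One saddle point can carry several correct barriers, and each of them has to say what it is.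

Any height needs a convention: what follows is electronic energy at ωB97M-V/def2-TZVP on geometries from B3LYP-D3(BJ)/def2-SVP in the gas phase wherever nothing else is named, with each barrier counted from the reactant at its lowest located minimum. The calculation gives the step a 41.8 kcal/mol barrier in electronic energy above the reactant at its lowest located minimum at ωB97M-V/def2-TZVP//B3LYP-D3(BJ)/def2-SVP in the gas phase. A sceptic asks next what bare electronic energy leaves out. Zero-point energy is the vibrational energy that a molecule retains even in its ground state. With that term included, the step has a 41.0 kcal/mol barrier in electronic energy with zero-point energy above the reactant at its lowest located minimum at ωB97M-V/def2-TZVP//B3LYP-D3(BJ)/def2-SVP in the gas phase. What does enthalpy make of the same saddle point? The next figure is a 40.5 kcal/mol barrier in enthalpy above the reactant at its lowest located minimum at ωB97M-V/def2-TZVP//B3LYP-D3(BJ)/def2-SVP in the gas phase. Which way is the shift, and how large? Going from electronic energy to enthalpy at B3LYP-D3(BJ)/def2-SVP in the gas phase lowers the barrier, counted from the reactant at its lowest located minimum, by 1.3 kcal/mol.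

Free energy is the next question. With all vibrations taken as harmonic, the saddle point stands at a 41.9 kcal/mol barrier in free energy (harmonic, 1 atm) above the reactant at its lowest located minimum at ωB97M-V/def2-TZVP//B3LYP-D3(BJ)/def2-SVP in the gas phase. And the shift from bare electronic energy? Going from electronic energy to free energy (harmonic, 1 atm) at B3LYP-D3(BJ)/def2-SVP in the gas phase moves the barrier, counted from the reactant at its lowest located minimum, by 0.1 kcal/mol, which counts as about the same. Do the low modes alter the answer? The calculation arrives at a 41.7 kcal/mol barrier in free energy (low modes after Grimme, 1 atm) above the reactant at its lowest located minimum at ωB97M-V/def2-TZVP//B3LYP-D3(BJ)/def2-SVP in the gas phase. Does the standard state alter it? The harmonic count stands at a 41.9 kcal/mol barrier in free energy (harmonic, 1 M) above the reactant at its lowest located minimum at ωB97M-V/def2-TZVP//B3LYP-D3(BJ)/def2-SVP in the gas phase. Its partner with the low modes treated stands at a 41.7 kcal/mol barrier in free energy (low modes after Grimme, 1 M) above the reactant at its lowest located minimum at ωB97M-V/def2-TZVP//B3LYP-D3(BJ)/def2-SVP in the gas phase.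

One molecule reacts here, alone, and its zero still needs checking. Is the lowest minimum of the reactant the same point as the minimum that the path itself starts from? Counted from that end of the path, the step has a 41.8 kcal/mol barrier in electronic energy above the minimum at the reactant end of the path at ωB97M-V/def2-TZVP//B3LYP-D3(BJ)/def2-SVP in the gas phase.

Where does the step lead? The step shows a reaction energy in electronic energy between the minima at the two ends of the path at ωB97M-V/def2-TZVP//B3LYP-D3(BJ)/def2-SVP in the gas phase that comes to 2.8 kcal/mol. The path has a reaction energy in electronic energy between the minima at the two ends of the path at B3LYP-D3(BJ)/def2-SVP in the gas phase that comes to 4.2 kcal/mol.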